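The groups on and next to the reacting atoms can be read from the drawing of the step: `CC(=O)[N-:5]/[N+:8](C)=[N:3]/C.CO/[CH:7]=[CH:1]/C>>CO[C@@H:7]1[N:3](C)[N:8](C)[N:5](C(C)=O)[C@H:1]1C`. As drawn, from left to right, this step is a 1,3-dipolar cycloaddition of an azimine to an alkene.

In the azimine, `CC(=O)[N-:5]/[N+:8](C)=[N:3]/C`, the terminal nitrogen N5 carries an acetyl group, attached through its carbonyl carbon, and bears the formal negative charge. The central nitrogen N8 carries a methyl group and bears the formal positive charge. The other terminal nitrogen, N3, carries a methyl group of its own and is joined to N8 by a double bond. The two ends of the azimine are therefore different: one is acylated, the other methylated. In the alkene, `CO/[CH:7]=[CH:1]/C`, C7 carries a methoxy group and one hydrogen, C1 carries a methyl group and one hydrogen, and these two groups are drawn trans across the C7-C1 double bond.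

Two bonds form in this step, each between an end of the azimine and a carbon of the alkene. The new N3-C7 bond joins the methylated nitrogen to the carbon with the methoxy group, and the new N5-C1 bond joins the acylated nitrogen to the carbon with the methyl group. In the same step, N3-N8 drops to a single bond and C7-C1 drops to a single bond. The product, `CO[C@@H:7]1[N:3](C)[N:8](C)[N:5](C(C)=O)[C@H:1]1C`, holds a new five-membered ring of three nitrogens in a row and two carbons. It is drawn with no formal charges, and C7 and C1 are now stereocentres. The transition state of this step has the endo shape. Endo and exo go by the alkene's methyl group here, and not by its ether group.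

Barriers from the separated molecules, in electronic energy, in the gas phase, on geometries optimised at B3LYP-D3(BJ)/def2-SVP. This step's barrier is 18.5 kcal/mol at B3LYP/def2-SVP and 7.1 kcal/mol at B3LYP-D3(BJ)/def2-SVP: it moves by -11.4 kcal/mol. For that change the class's median is -10.3 kcal/mol over 154 steps computed alike; eight of ten lie between -11.6 kcal/mol and -8.5 kcal/mol; this step lies inside that span. What to allow for on a next step of this class computed alike: 1.8 kcal/mol around the barrier at B3LYP/def2-SVP with the class's median added, as in eight of ten or more of these steps. For this step the sum is 8.2 kcal/mol and the barrier at B3LYP-D3(BJ)/def2-SVP 7.1 kcal/mol: 1.1 kcal/mol apart, within the allowance.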